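`CCNC(=S)Nc1cc(-n2cnc([CH:6]=[O:2])c2)ncn1.[RuH2:4]<-1<-2(<-[C-]#[O+])<-[NH:1](CC[P]2(C(C)C)C(C)C)CC[P]1(C(C)C)C(C)C`

Our organic partner is an aldehyde, its carbon C6 sitting on an aromatic nitrogen ring that carries a further such ring with an ethyl thiourea group at its end, and we put the whole step on the board: `CCNC(=S)Nc1cc(-n2cnc([CH:6]=[O:2])c2)ncn1.[RuH2:4]<-1<-2(<-[C-]#[O+])<-[NH:1](CC[P]2(C(C)C)C(C)C)CC[P]1(C(C)C)C(C)C>>CCNC(=S)Nc1cc(-n2cnc([CH2:6][O-:2])c2)ncn1.[RuH+:4]<-1<-2(<-[C-]#[O+])<-[NH:1](CC[P]1(C(C)C)C(C)C)CC[P]2(C(C)C)C(C)C`. What happens here is the shift of a hydride from a pincer complex of ruthenium to a carbonyl group, as far as the ion pair. The two molecules form a single complex at the start. The source of both energies and geometries is the neural network potential OrbMol v2. Arrows in the drawing mark ligands that give both electrons of the bond. The ligands of Ru4 at the start include carbon monoxide and an amine pincer with two diisopropylphosphino arms. Ru4 also carries H4 and another hydride, and N1 carries H1. As the drawing has it, C6-H4 forms, and Ru4-H4 breaks. It is not drawn, but at the end H4 is still held by Ru4 as well. H1 stays on N1, and at the end it holds O2 in an ion pair, and its own move was not followed.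

The forecaster was given the structures, the type of step, the method and a remark on the start, but no number. The forecaster reasoned that the hydrides on Ru4, set across from each other, each weakened the other's hold, leaving H4 long, loose and very hydridic. It judged that the phosphine arms mainly shielded the metal and pushed the aldehyde to approach from outside the coordination sphere. It expected H1 on N1 to hold O2 by a hydrogen bond, polarising the carbonyl and easing the negative charge that grew on O2 throughout the transfer. It reasoned that the electron-poor ring system made C6 a good acceptor, and from these features it judged the barrier low, with little reorganisation of the geometry. It allowed that separating charge cost energy in the gas phase, but it expected a tight pair, with the alkoxide kept near the cationic metal fragment by attraction and by H1, and with O2 short of a full bond to the metal, and it judged the step slightly uphill. It placed the saddle point somewhat past the middle of the profile yet still early in bond formation, with Ru4-H4 only modestly stretched and C6-H4 still long.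

We turn now to the energy column on the board. OrbMol v2 imitates ωB97M-V/def2-TZVPD; a small network taught at this level on like steps corrected its electronic energies. Electronic energies contain no zero-point energy, and a hydrogen moves in this step. Barriers are counted from the starting minimum, in gas-phase electronic energy. The step takes a climb of 2.6 kcal/mol to the saddle point. Only one starting arrangement and conformer of the partners was followed. The forecast of 9.0 kcal/mol for the barrier came out 6.4 kcal/mol too high. The end lies 2.9 kcal/mol below the start. The forecast of 3.0 kcal/mol for the end minus the start proved 5.9 kcal/mol too high. We also write down an activation barrier of 5.5 kcal/mol for the way back. In one direction, forward or back, the barrier is near the error of the method.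

Now we sketch the geometry, starting with the hydrogen in transit. At the transition state C6-H4 reads 1.65 Å. On C6-H4 in the transition state the forecaster said 1.60 Å, which is 0.05 Å too short. Ru4-H4 is 1.74 Å at the saddle point. The guess of 1.85 Å for Ru4-H4 at the saddle proved 0.11 Å too long. At the saddle point the angle Ru4-H4-C6 comes to 141°. We move across to the amine and its contact with the carbonyl. O2···H1 comes to 1.79 Å in the transition structure. At the saddle point N1-H1 reads 1.03 Å. At the transition state the angle N1-H1-O2 comes to 160°. We finish with the carbonyl itself and the hold of the metal on the amine. O2-C6 stands at 1.25 Å at the transition state. At the transition state Ru4-N1 reads 2.18 Å. Bond lengths at the start and the end are left out, as too few were checked.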